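What happens to the bonds when `CCC(=O)C[C@@:5]1([Cl:2])[N:6]=[N:8]1>>CCC(=O)C[C:5][Cl:2].[N:6]#[N:8]` runs, and how high is its barrier?

Start with the bonds. Two have to break, C5-N6 and C5-N8, and both start at C5. The making happens within N6-N8, between two atoms that are already joined. As drawn, from left to right, this step is a loss of dinitrogen from a diazirine to a carbene.

Now take the left-hand side piece by piece. C5 has four neighbours: N6, N8, Cl2 and a methylene carbon that carries no label. N6 and N8 are joined to each other by a double bond, and each is joined to C5 by a single bond, so these three atoms make a three-membered ring. C5 is the one carbon of that ring, and it is the ring's only link to the rest of the molecule.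

Follow the chain away from the ring. The methylene carbon joins C5 to a carbonyl carbon, and the carbonyl carbon carries an ethyl group on its other side. The molecule is therefore a ketone with the ring at the end of one of its two arms. No formal charge is drawn on any atom, on either side of the arrow. The ketone and the ethyl group carry no labels, and they stand as drawn on both sides. C5-Cl2 is drawn as a single line on the left and on the right.

On the right, the ring is gone. N6-N8 rises to a triple bond in a separate molecule of dinitrogen, and C5 bears two neighbours, Cl2 and the methylene carbon.

Counted from the reactant at its lowest located minimum: electronic energies, gas phase, geometries from B3LYP-D3(BJ)/def2-SVP throughout. This step's barrier reads 35.3 kcal/mol at B3LYP/def2-SVP and 35.6 kcal/mol at B3LYP-D3(BJ)/def2-SVP, a move by +0.3 kcal/mol. For that change the class's median is -0.3 kcal/mol over 53 steps computed alike; eight of ten lie between -0.9 kcal/mol and +0.6 kcal/mol; this step lies inside that span. The class's median move, -0.3 kcal/mol, is small: what counts on a next step of this class computed alike is the allowance: the barrier at B3LYP/def2-SVP with the median added came within 0.9 kcal/mol of the barrier at B3LYP-D3(BJ)/def2-SVP in eight of ten or more of these steps. This step's own sum, 35.0 kcal/mol, misses its barrier at B3LYP-D3(BJ)/def2-SVP by 0.6 kcal/mol: within the allowance; with nothing added the two barriers lie 0.3 kcal/mol apart; this step is one of the 53 steps counted.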